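How far along its path does the saddle point of this step lie, and does the step stand with the others of its class in that respect?

Read off the drawn reaction, `O=[C:5]1[CH2:9][C@@H:3](Br)[CH2:8]1>>O=[C:5]=[CH2:9].Br[CH:3]=[CH2:8]`, the groups on the reacting atoms are these: C5 carries the carbonyl oxygen, C3 carries a bromine atom and one hydrogen, and C8 and C9 are methylene carbons with two hydrogens each. As drawn, from left to right, this step is a [2+2] cycloreversion of a cyclobutanone to a ketene and an alkene.

The reactant `O=[C:5]1[CH2:9][CH:3](Br)[CH2:8]1` is a four-membered ring of carbon atoms, and one of these carbons is a ketone carbon. Going round the ring from that carbonyl carbon, the atoms run C5, C9, C3, C8 and back to C5. C9 and C8 are each bonded to both C5 and C3, and each carries hydrogen alone beside its ring bonds. The two methylene carbons bear the same groups as drawn, and only their labels tell them apart. C3 and C5 share no bond. The bromine and the oxygen therefore stand on ring atoms that are not neighbours.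

Two bonds break: C9-C3 and C8-C5. These two bonds share no atom. C9-C5 rises to a double bond. C3-C8 rises to a double bond. These two bonds share no atom either, and each of them is a bond of the ring as drawn.

The ring opens into two molecules, and the reactant's one ring is gone from both. C5 and C9 make up the ketene `[CH2:9]=[C:5]=O`. In it C5 still carries its oxygen and is doubly bonded to that oxygen and to C9, and C9 is a methylene end. C3 and C8 make up the alkene `[CH2:8]=[CH:3]Br`. In it C3 still carries its bromine and its hydrogen, and C8 is a methylene end. Of the two methylene carbons, then, C9 stays with the carbonyl carbon and C8 stays with the bromine-bearing carbon. No hydrogen, no oxygen and no bromine changes its carbon in this step. All three species are neutral as drawn, with no formal charge on any atom.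

Counted from the minimum at the reactant end of the path, the energies are electronic, at B3LYP-D3(BJ)/def2-SVP in the gas phase; how far a bond has come is measured by the share made of its change in Wiberg bond order from end to end of the path. 53.8 kcal/mol up to the saddle point, +23.9 kcal/mol from end to end of the path. The saddle point has C9-C3 at 2.63 Å (bond order 0.32) and C8-C5 at 1.71 Å (bond order 0.65). On the mean the two breaking bonds have come 50% of their way at the saddle point; the 32 steps of its class computed alike show a median of 52%, eight of ten between 49% and 56%: this step lies at the lower edge of that span. Of these steps the half with a reaction energy of +22.7 kcal/mol or under has its saddle points at a median of 51%, the other half at 52%: in this class the two halves do not part clearly; this step is of the more uphill half. Three classes, computed alike and ordered by their median reaction energies, each with that median and, behind it, the median of how far the bonds have come at its saddle points: a 1,3-dipolar cycloaddition of an azide to an alkyne, 145 steps: -66.6 kcal/mol, 22%; a 4 pi electrocyclic ring closure of a pentadienyl cation, 43 steps: -19.5 kcal/mol, 29%; this step's class, 32 steps: +22.7 kcal/mol, 52%. Over the steps of this step's class the bond in C9-C3's place is the further along at the saddle point in 97 of every 100, the one in C8-C5's place in 0; in 3 the two are level or no call can be made; in this step C9-C3 is the further along.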